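`CC(C)(Br)[C:7]#[CH:5].C[BH:8]C>>CC(C)(Br)/[CH:7]=[CH:5]/[B:8](C)C`

`COC(C)(C)[C:7]#[CH:5].C[BH:8]C>>COC(C)(C)/[CH:7]=[CH:5]/[B:8](C)C`

One class holds both reactions shown: taken from left to right as drawn, either one is a hydroboration of an alkyne by a free monomeric borane, boron and hydrogen adding to one side over four centres.

One group separates the two: the bromo member has a bromine atom where the methoxy member has a methoxy group, bonded through its oxygen. The left-hand side of each reaction holds two separate molecules. One is a terminal alkyne, in which C5 bears a hydrogen and is triply bonded to C7. C7 is bonded to a carbon that carries two methyl groups and the varied group. The other molecule, the same in both members, is a borane: B8 carries two methyl groups and the hydrogen H8. The right-hand side of each reaction holds one molecule, an alkene with boron on one end. In both members it has two bonds that the left-hand side lacks, the new bonds C5-B8 and C7-H8. The bond B8-H8 is gone, and C5-C7, drawn triple on the left, is drawn double on the right. The varied group stands on the carbon next to C7, on both sides of each reaction. That carbon is itself no atom whose bonds change, so the group stands one atom away from C7.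

A reaction energy is, for both members, the difference between the separate, relaxed molecules of the two sides, left-hand side subtracted from right-hand side; neither kind of energy has structures of its own: structures and harmonic frequencies are those of B3LYP-D3(BJ)/def2-SVP; only the kind of energy changes; level and medium stay B3LYP-D3(BJ)/def2-SVP and the gas phase; a difference of 1.0 kcal/mol or less is too close to call; above that, the lower reaction energy is the more negative or less positive one; each free energy is that of ideal gases at 1 atm and 298.15 K; a product that is one molecule has less free motion than the two reactants had, and only the free energy counts that loss of entropy.

The bromo member has a reaction energy of -56.8 kcal/mol in electronic energy, the methoxy member one of -55.2 kcal/mol: the bromo member is lower in reaction energy by 1.6 kcal/mol.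

In free energy the reaction energy of the bromo member is -40.9 kcal/mol and that of the methoxy member -39.4 kcal/mol: a difference of 1.5 kcal/mol, and the bromo member lies lower.

The methoxy member's reaction energy less the bromo member's equals the energy of an exchange on paper, in which the methoxy member's reaction runs forwards and the bromo member's backwards.

Between electronic energy and free energy the shifts in reaction energy are +15.9 kcal/mol for the bromo member, +15.8 kcal/mol for the methoxy member; the difference was +1.6 kcal/mol and becomes +1.5 kcal/mol: a change of 0.1 kcal/mol.

Within the class (90 counted pairs from 68 reactions), one reaction energy shifts by 15.7 kcal/mol and a pair's difference by 0.4 kcal/mol (median sizes); in eight pairs out of ten the difference changes by 0.8 kcal/mol at most; a lower member can be named in electronic energy in 57 pairs: in free energy the same member is lower in 54, the other in none, and the call is too close in 3; this pair was itself counted for the class.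

Looking ahead to the next pair of this class, carry the difference in electronic energy over unchanged; eight times out of ten the difference in free energy lies within 0.8 kcal/mol of that; of the 57 ranked pairs the ranking survives in 54; single reaction energies are shifted at least twice as much, 15.7 kcal/mol against 0.4 kcal/mol in the median; the counts compare one setting with the other and give no verdict on the harmonic treatment.

This pair: a change of 0.1 kcal/mol in the difference, within the 0.8 kcal/mol that covers eight pairs in ten; and the bromo member keeps the lower reaction energy from electronic energy to free energy.

How often such an estimate holds was counted on some computed cases of the class; for further cases it may hold less often.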